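Groups on the reacting atoms, read straight off the drawing, labels on: `CC(=O)[C:1]#[N+:5][N-:3]C.Fc1ccc([C:6]#[CH:8])cc1>>CC(=O)[c:1]1[n:5][n:3](C)[cH:8][c:6]1-c1ccc(F)cc1`. As drawn, from left to right, this step is a 1,3-dipolar cycloaddition of a nitrile imine to an alkyne.

The nitrile imine is a chain of three atoms: C1, N5 and N3. C1 carries an acetyl group, which puts a ketone carbonyl directly on that carbon end. N5, in the middle, has no substituent and bears the formal plus charge. N3 bears the formal minus charge and a methyl group. The alkyne partner has two reacting carbons. C6 carries a phenyl ring with a fluorine para to it, and C8 is the terminal carbon with its one hydrogen.

Two bonds form. C1-C6 forms, joining the acetyl-bearing carbon to the aryl-bearing alkyne carbon. N3-C8 forms, joining the methylated nitrogen to the terminal alkyne carbon. At the saddle point the reacting atoms form a ring of five atoms. The product is a neutral pyrazole, with the acetyl and aryl groups on neighbouring ring carbons. C1-N5 is a triple bond in the nitrile imine and a double bond in a Kekulé drawing of the product. C6-C8 is a triple bond in the alkyne and a double bond in that same drawing.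

One level serves throughout, B3LYP-D3(BJ)/def2-SVP, and the energies are electronic; the zero of every barrier is the separated molecules; nothing was optimised in a solvent model: the gas-phase geometries are kept, and the energy in such a model is computed on them as they are. From the gas phase to a conductor-like polarizable continuum model of acetonitrile this step's barrier goes from 5.8 kcal/mol to 7.6 kcal/mol: a change of +1.8 kcal/mol. Across the 341 steps counted in this class, the barrier shifts by a median of +2.1 kcal/mol, in eight of ten steps by +1.3 kcal/mol to +3.1 kcal/mol; this step is one of the counted; it lies within that span. Where a further step of this class comes in, the class's rule gives that step's barrier in the conductor-like model of acetonitrile as the one in the gas phase plus 2.1 kcal/mol, in most cases within 1.0 kcal/mol (so far does the span reach from its median); the margin tells how well the one medium's barrier can stand in for the other's, nothing on the continuum model's accuracy. Worked through for this step, 5.8 kcal/mol plus 2.1 kcal/mol equals 7.9 kcal/mol; the barrier computed in the conductor-like model of acetonitrile is 7.6 kcal/mol, a distance of 0.3 kcal/mol, inside the margin; without the 2.1 kcal/mol of the rule the gap is 1.8 kcal/mol.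

How often such an estimate holds was counted on some computed cases of the class; for further cases it may hold less often.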